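Question: for the addition of `C=[CH:3][NH2:6]` to `N/[CH:5]=[N:7]\O` giving `C=CN(O)C(N)N`, how does the computed barrier depend on the level at which the energy is taken?

Answer. The bonds change in a ring of four atoms at the saddle point: C5, N6, C3 and N7. The labelled reaction is `N/[CH:5]=[N:7]\O.C=[CH:3][NH2:6]>>C=[CH:3][N:7](O)[CH:5](N)[NH2:6]`. In the reactants C3 is the vinyl carbon that carries the amino nitrogen N6, while C5 is doubly bonded to N7, the nitrogen that bears the hydroxyl group. In the product N6 stands on C5, and the vinyl group stands on N7. Two bonds form, C5-N6 and N7-C3. One bond breaks, N6-C3. C5-N7 drops to a single bond. The amino group and the vinyl group thus part from each other and are placed on the two ends of the former double bond, all in the same step.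

What is the height of such a saddle point, and how does the number differ from one level to another? Before any energy the convention is needed: unless something else is named, an energy here is an electronic energy at B3LYP-D3(BJ)/def2-SVP in the gas phase, and a barrier is counted from the separated molecules. The saddle point and the minima on both sides were optimised at B3LYP-D3(BJ)/def2-SVP, and every other level is a single point on those structures.

For the geometry's own level the calculation finds a 57.9 kcal/mol barrier in electronic energy above the separated molecules at B3LYP-D3(BJ)/def2-SVP in the gas phase. What does the dispersion term contribute to this number? With the term left out, the result is a 63.7 kcal/mol barrier in electronic energy above the separated molecules at B3LYP/def2-SVP//B3LYP-D3(BJ)/def2-SVP in the gas phase. At B3LYP-D3(BJ)/def2-SVP, in electronic energy, the D3(BJ) dispersion term lowers the barrier, counted from the separated molecules, by 5.9 kcal/mol.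

Next come the two levels with the other basis set. One of them yields a 60.6 kcal/mol barrier in electronic energy above the separated molecules at M06-2X/def2-TZVP//B3LYP-D3(BJ)/def2-SVP in the gas phase. Set against B3LYP-D3(BJ)/def2-SVP, M06-2X/def2-TZVP//B3LYP-D3(BJ)/def2-SVP raises the barrier, counted from the separated molecules, by 2.7 kcal/mol, both in electronic energy in the gas phase. The remaining level has a 59.4 kcal/mol barrier in electronic energy above the separated molecules at ωB97M-V/def2-TZVP//B3LYP-D3(BJ)/def2-SVP in the gas phase. Set against B3LYP-D3(BJ)/def2-SVP, ωB97M-V/def2-TZVP//B3LYP-D3(BJ)/def2-SVP raises the barrier, counted from the separated molecules, by 1.6 kcal/mol, both in electronic energy in the gas phase.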